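`C1=CC[O:3][CH2:1]CC1`

In the drawing, the reacting carbon C1 is a ring methylene group bonded to an ether oxygen, O3, and to a further methylene group: `C1=CC[O:3][CH2:1]CC1>>C1=CC[O+:3]=[C-:1]CC1.[H][H]`. The bonds that change in this step: a hydrogen-hydrogen bond forms, two carbon-hydrogen bonds break and a carbon-oxygen single bond becomes a double bond; the members of its class, steps that start from one molecule, drawn from two public data sets and recomputed here, share this pattern. In the steps of one class the same bonds change and the same ones share an atom; the members have at most 8 non-hydrogen atoms.

The starting molecule `C1=CC[O:3][CH2:1]CC1` is a cyclic ether, a seven-membered ring of six carbons and one oxygen with one carbon-carbon double bond. O3 has two carbon neighbours: C1 and a second methylene group, which is attached directly to the double bond. The two hydrogens that react, H1a and H1b, are both on C1. C1-H1a breaks and C1-H1b breaks, and H1a-H1b forms, giving the hydrogen molecule `[H][H]`. At the saddle point, C1, H1a and H1b make a three-membered ring, with O3 outside it. The other product, `[C-:1]1=[O+:3]CC=CCC1`, has a new double bond between C1 and O3. In that molecule C1 bears no hydrogen and a formal negative charge, and its only neighbours are O3 and the ring methylene group. O3 bears a formal positive charge.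

In this class one molecule passes through the saddle point; its barriers here are measured from the minimum at the reactant end of the path, at B3LYP-D3(BJ)/def2-SVP, gas phase, on that level's own geometries and harmonic frequencies. Vibrations keep half a quantum each even at absolute zero: the zero-point energy; its change on the way to the saddle point goes into the barrier. In electronic energy the barrier is 88.1 kcal/mol, with zero-point energy 81.4 kcal/mol: this step's correction comes to -6.7 kcal/mol. 64 of this class's steps give a median correction of -6.6 kcal/mol; their middle four fifths span -7.0 kcal/mol to -6.3 kcal/mol; the step told here lies inside that range. With 6.6 kcal/mol taken off, the electronic barrier met the barrier with zero-point energy within 0.4 kcal/mol in at least four of five counted steps; the same serves for a further step of the class. For this step the median correction gives 81.5 kcal/mol, the computed barrier 81.4 kcal/mol: a gap of 0.1 kcal/mol, inside the margin.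

How often such an estimate holds was counted on some computed cases of the class; for further cases it may hold less often.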